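`O=C(c1cccc([C:4]#[N+:8][S-:9])c1)C(F)(F)F.C[CH:2]=[CH2:7]>>C[C@H:2]1[S:9][N:8]=[C:4](c2cccc(C(=O)C(F)(F)F)c2)[CH2:7]1`

`COCc1cccc([C:4]#[N+:8][S-:9])c1.C[CH:2]=[CH2:7]>>COCc1cccc([C:4]2=[N:8][S:9][C@H:2](C)[CH2:7]2)c1`

The two reactions drawn here belong to one class: read from left to right, each is a 1,3-dipolar cycloaddition of a nitrile sulfide to an alkene.

The single change between the two structures is the group on the benzene ring of the nitrile sulfide: the trifluoroacetyl member carries a trifluoroacetyl group there, a ketone carbonyl bonded to a trifluoromethyl group, and the methoxymethyl member carries a methoxymethyl group, a methylene bonded to the oxygen of a methoxy group. Everything else in the two drawings is the same. The ring also bears the dipole, a linear chain of three atoms: C4 is bonded to the ring and drawn triple to N8, which carries a formal positive charge, and N8 is bonded to S9, which carries a formal negative charge. The partner in both reactions is propene, in which C7 is the terminal methylene carbon and C2 is the alkene carbon bearing the methyl group. In both reactions, two bonds form, C4-C7 and S9-C2, and no bond breaks as drawn. C7-C2 drops to a single bond, and C4-N8 is drawn double in the product. The changed group stands on neither C4 nor the ring carbon bonded to C4: one ring carbon lies between that carbon and the carbon bearing the group. Each product is a five-membered ring of S9, N8, C4, C7 and C2, with the methyl group on C2 and the substituted benzene ring on C4.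

The barriers are given in electronic energy, in the gas phase; gaps of 1.0 kcal/mol or less are left uncalled; the two barriers have the same kind of zero: the separated molecules; one set of geometries, from B3LYP-D3(BJ)/def2-SVP, serves both levels.

For the trifluoroacetyl member the barrier at B3LYP-D3(BJ)/def2-SVP is 3.6 kcal/mol, for the methoxymethyl member it is 5.0 kcal/mol; between the two lies a gap of 1.4 kcal/mol, the trifluoroacetyl member being the lower.

At ωB97M-V/def2-TZVP, the trifluoroacetyl member has a barrier of 8.3 kcal/mol and the methoxymethyl member one of 9.6 kcal/mol, a gap of 1.3 kcal/mol with the trifluoroacetyl member as the lower.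

Set against B3LYP-D3(BJ)/def2-SVP, ωB97M-V/def2-TZVP moves the trifluoroacetyl member's barrier by +4.7 kcal/mol and the methoxymethyl member's by +4.6 kcal/mol; the gap between the two, counted as the methoxymethyl member's barrier less the trifluoroacetyl member's, changes from +1.4 kcal/mol to +1.3 kcal/mol, by 0.1 kcal/mol.

Across 522 counted pairs of 364 reactions in this class, the sizes of the moves have these medians: 5.1 kcal/mol for a barrier, 0.4 kcal/mol for a gap; for eight of ten gaps the move is 0.8 kcal/mol or less; 284 of the pairs have a gap that is called at B3LYP-D3(BJ)/def2-SVP: at ωB97M-V/def2-TZVP the order is kept in 243 of these, turned round in none and too close to call in 41; the count takes in this pair too.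

For a further pair of this class, take the gap at B3LYP-D3(BJ)/def2-SVP as the estimate of the gap at ωB97M-V/def2-TZVP, usually to within 0.8 kcal/mol; against a gap's 0.4 kcal/mol, a barrier's own median move is 5.1 kcal/mol: twice as much or more; how true either level is lies outside these numbers.

This pair's own move of the gap, 0.1 kcal/mol, lies within the 0.8 kcal/mol that covers eight cases of ten; the order of the two holds, with the trifluoroacetyl member the lower at B3LYP-D3(BJ)/def2-SVP as at ωB97M-V/def2-TZVP.

How often such an estimate holds was counted on some computed cases of the class; for further cases it may hold less often.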